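`c1cc(N2[CH2:9][CH:2]=[CH:8][CH2:4]2)ccn1`

Start at the ring nitrogen of the drawing. It sits in a five-membered ring and carries a pyridine ring, attached through the pyridine carbon opposite the pyridine nitrogen. On either side of the ring nitrogen stands a methylene carbon, C9 on one side and C4 on the other, each with two hydrogens. The remaining two ring atoms, C2 and C8, each bear one hydrogen and are joined by the one double bond of the ring. No ring carbon carries a substituent. The reaction as drawn is `c1cc(N2[CH2:9][CH:2]=[CH:8][CH2:4]2)ccn1>>c1cc(-n2[cH:9][cH:2][cH:8][cH:4]2)ccn1.[H][H]`. The step drawn here, read from left to right, is a loss of dihydrogen from a five-membered ring (a 1,4-elimination across the ring). Of the two hydrogens on C9, the one named H9 takes part, and the C9-H9 bond breaks. Of the two on C4, the one named H4 takes part, and the C4-H4 bond breaks. These two hydrogens leave as one molecule: the H9-H4 bond forms. Three bonds between ring carbons change as well. C9-C2 rises to a double bond, C8-C4 rises to a double bond, and C2-C8 drops to a single bond. The second hydrogen on C9 and the second on C4 stay in place, as do the hydrogens on C2 and C8. The ring nitrogen keeps both of its ring bonds and its pyridine ring, and no bond of the pyridine ring changes. The product is a pyrrole ring carrying the pyridine ring on its nitrogen, with one hydrogen on each of its four carbons, beside a free molecule of dihydrogen. Counted from the reactant at its lowest located minimum: electronic energies, gas phase, geometries from B3LYP-D3(BJ)/def2-SVP throughout. At B3LYP/def2-SVP this step's barrier is 58.0 kcal/mol, at B3LYP-D3(BJ)/def2-SVP 56.4 kcal/mol: a move by -1.6 kcal/mol. For that change the class's median is -1.5 kcal/mol over 159 steps computed alike; eight of ten lie between -2.1 kcal/mol and -0.9 kcal/mol; this step lies inside that span. A next step of this class computed alike: its barrier at B3LYP/def2-SVP plus the class's median, give or take 0.6 kcal/mol, is what to expect at B3LYP-D3(BJ)/def2-SVP: it held in eight of ten or more of these steps. This step's own sum, 56.5 kcal/mol, misses its barrier at B3LYP-D3(BJ)/def2-SVP by 0.1 kcal/mol: within the allowance; without the median added the miss is 1.6 kcal/mol; this step is itself among the 159 steps counted.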